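Take nothing on trust, and begin with the drawing: `C[C@@H:4]1[C:1](=O)[CH:6]=[C:9]1c1cccc(C(F)(F)F)c1>>C/[CH:4]=[C:9](/c1cccc(C(F)(F)F)c1)[CH:6]=[C:1]=O`. What sits where on the left? C1 is the carbonyl carbon and carries the oxygen. C4 is its neighbour across the bond that will go, and it carries a methyl group and one hydrogen. C6 carries one hydrogen and is joined to C1 on one side and to C9 on the other. C9 carries the phenyl ring, whose trifluoromethyl group stands meta to the point of attachment. The ring as drawn has four atoms. As drawn, from left to right, this step is an electrocyclic ring opening of a cyclobutenone to a vinylketene.

What must change to turn the left side into the right side? C1-C4 breaks. C1-C6 rises to a double bond. C9-C4 gains double-bond character. C6-C9 drops to a single bond. On the right, the methyl-bearing carbon C4 is doubly bonded to C9, and C1 ends up with double bonds to both C6 and its oxygen.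

The drawing says which bonds change, but it gives no height. How high is the saddle point, what kind of energy is being quoted, and counted from where? Those questions need settling before any figure means anything. What follows is electronic energy at ωB97M-V/def2-TZVP on geometries from B3LYP-D3(BJ)/def2-SVP in the gas phase wherever nothing else is named, with each barrier counted from the reactant at its lowest located minimum. On that footing the ring opening faces a barrier of 31.2 kcal/mol in electronic energy above the reactant at its lowest located minimum at ωB97M-V/def2-TZVP//B3LYP-D3(BJ)/def2-SVP in the gas phase.

A sceptic asks next about the zero of that count. What does the minimum at the reactant end of the path give as a starting point of its own? The same saddle point then carries a barrier of 31.2 kcal/mol in electronic energy above the minimum at the reactant end of the path at ωB97M-V/def2-TZVP//B3LYP-D3(BJ)/def2-SVP in the gas phase.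

And what of the level of theory? Hold the geometries still and change the method applied to them. The barrier in electronic energy above the reactant at its lowest located minimum in the gas phase, always with the saddle point and the minima on both sides as optimised at B3LYP-D3(BJ)/def2-SVP, comes to 28.4 kcal/mol at B3LYP-D3(BJ)/def2-SVP, 28.4 kcal/mol at B3LYP-D3(BJ)/6-31G(d), 31.6 kcal/mol at M06-2X/6-31G(d), 32.7 kcal/mol at ωB97X-D/6-311+G(d,p) and 31.2 kcal/mol at ωB97M-V/def2-TZVP.

How does each of these stand against the level that supplied the geometries? Start with the functional unchanged and a different basis set: in electronic energy in the gas phase, the change from B3LYP-D3(BJ)/def2-SVP to B3LYP-D3(BJ)/6-31G(d)//B3LYP-D3(BJ)/def2-SVP moves the barrier, counted from the reactant at its lowest located minimum, by 0.0 kcal/mol, which counts as about the same. Next comes a change of functional: in electronic energy in the gas phase, the change from B3LYP-D3(BJ)/def2-SVP to M06-2X/6-31G(d)//B3LYP-D3(BJ)/def2-SVP raises the barrier, counted from the reactant at its lowest located minimum, by 3.2 kcal/mol. One further comparison remains: in electronic energy in the gas phase, the change from B3LYP-D3(BJ)/def2-SVP to ωB97X-D/6-311+G(d,p)//B3LYP-D3(BJ)/def2-SVP raises the barrier, counted from the reactant at its lowest located minimum, by 4.3 kcal/mol.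

Where does the step lead? The opening ends with a 0.2 kcal/mol reaction energy in electronic energy between the minima at the two ends of the path at B3LYP-D3(BJ)/def2-SVP in the gas phase. The step shows a 1.1 kcal/mol reaction energy in electronic energy between the minima at the two ends of the path at ωB97M-V/def2-TZVP//B3LYP-D3(BJ)/def2-SVP in the gas phase.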